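The drawing `N#C[C:5](/[CH:4]=[CH:7]\[CH3:3])=[O:8]>>N#C/[C:5](=[CH:4]/[CH:7]=[CH2:3])[OH:8]` puts a cyano group and the carbonyl oxygen O8 on C5, and on C7 the methyl carbon C3, which carries H3. The step drawn here, read from left to right, is a [1,5] sigmatropic shift of hydrogen from a methyl group, cis to the carbonyl group, to the oxygen of an enone or enal, giving a dienol. The reactant `[CH3:3]/[CH:7]=[CH:4]\[C:5](=[O:8])C#N` is an enone with one hydrogen each on C4 and C7, and a single bond joins C4 to the carbonyl carbon C5. H3 is the atom that moves: H3-C3 breaks and H3-O8 forms. C5-O8 drops to a single bond, and so does C7-C4. C3-C7 rises to a double bond, and C4-C5 rises to a double bond. In the product `[CH2:3]=[CH:7]/[CH:4]=[C:5](\[OH:8])C#N`, the dienol, O8 is now a hydroxyl oxygen bearing the former H3, and C3 is a methylene end with two hydrogens. In the steps of this class one molecule passes through the saddle point; either barrier is a height above the reactant at its lowest located minimum; energies, harmonic frequencies and geometries are from B3LYP-D3(BJ)/def2-SVP, gas phase. Vibrations keep half a quantum each even at absolute zero: the zero-point energy; its change on the way to the saddle point goes into the barrier. A correction of -2.6 kcal/mol leads from this step's barrier of 27.6 kcal/mol in electronic energy to 25.0 kcal/mol with zero-point energy. Among 225 steps of this class the correction runs from -2.8 kcal/mol to -2.5 kcal/mol in four cases of five, with -2.6 kcal/mol as its median; the step told here lies inside that range. Once 2.6 kcal/mol was taken off, the electronic barrier came within the margin, 0.2 kcal/mol, of the barrier with zero-point energy in at least four of five counted steps; estimate a further step likewise. Applied here the rule yields 25.0 kcal/mol, the calculation 25.0 kcal/mol; that leaves 0.0 kcal/mol, which is inside the margin.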